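Bonds to make and break in `CC(=O)OC[C@:1]12[CH:4]=[CH:11][C@H:2]([CH2:8][CH2:10]1)[C:7](C#N)=[C:9]2C#N>>CC(=O)OC[c:1]1[cH:4][cH:11][cH:2][c:7](C#N)[c:9]1C#N.[CH2:8]=[CH2:10]`: none to make between atoms that start apart, and C1-C10 and C2-C8 to break. As drawn, from left to right, this step is a retro-Diels-Alder loss of an alkene from a bicyclooctadiene to an arene.

Notes on the reactant: one bicyclic molecule with C1 and C2 as bridgeheads. Three two-carbon bridges join them. C4 and C11 each bear one hydrogen and share a drawn double bond. C7 and C9 share the other drawn double bond, and each carries a cyano group. C8 and C10 are two methylene carbons joined by a single bond. Watch the connections: C1 is bonded to C4, C9 and C10, while C2 is bonded to C11, C7 and C8. C1 has no hydrogen; its fourth substituent is an acetoxymethyl group, a methylene joined through oxygen to an acetyl group. C2 has one hydrogen.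

Breaking C1-C10 and C2-C8 releases the saturated bridge as ethene, and C8-C10 rises to a double bond. The six-membered ring C1, C4, C11, C2, C7, C9 stays behind as the arene ring of the product. In that ring, C1-C4, C1-C9, C11-C2 and C2-C7, drawn single in the reactant, gain double-bond character, and C4-C11 and C7-C9 become ring bonds of the arene.

All barriers rest on electronic energies from B3LYP-D3(BJ)/def2-SVP; each barrier stands above the reactant at its lowest located minimum; every structure stays as optimised in the gas phase; a solvent model changes the energy alone. For this step the calculation gives a barrier of 30.4 kcal/mol in the gas phase and of 29.7 kcal/mol in a conductor-like polarizable continuum model of acetonitrile; that makes a shift of -0.7 kcal/mol. Taking the 158 counted steps of the class together, the barrier shifts by a median of -0.7 kcal/mol, in eight of ten steps by -1.2 kcal/mol to -0.1 kcal/mol; this step belongs to those counted and lies within that span. Turning to a further step of this class, take 0.7 kcal/mol off its barrier in the gas phase to estimate the one in the conductor-like model of acetonitrile; the margin on that is 0.6 kcal/mol (so far does the span reach from its median); the margin takes up the spread of the shift: how near a continuum model comes to a real solvent is another matter; at 0.6 kcal/mol the margin is over half of the median's 0.7 kcal/mol: the rule says which way the barrier shifts rather than how far. For the step at hand, 30.4 kcal/mol less 0.7 kcal/mol gives 29.7 kcal/mol, the very value computed in the conductor-like model of acetonitrile, to the tenth; the barrier in the gas phase, left as it is, lies 0.7 kcal/mol from the value computed in the conductor-like model of acetonitrile.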